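Student: Starting from the drawing alone, how do I reason through this step?

Tutor: What does it cost to stitch these two molecules into one bicyclic product? Begin with the structures: `Br[c:2]1o[cH:3][cH:8][cH:5]1.CCC(=O)/[CH:7]=[CH:6]\C>>CCC(=O)[C@H:7]1[C@H:3]2O[C@:2](Br)([CH:5]=[CH:8]2)[C@H:6]1C`. The step drawn here, read from left to right, is a Diels-Alder reaction. Partner A is `Br[c:2]1[cH:5][cH:8][cH:3]o1`, which bears C2, C3, C5 and C8, and partner B is `C/[CH:6]=[CH:7]\C(=O)CC`, which bears C6 and C7. Read the labels with care. The five-membered ring of partner A holds one oxygen; C2 carries the bromine and stands next to that oxygen, C3 stands on its other side, and C5 and C8 link C2 to C3. In partner B, C7 carries the propanoyl group, C6 carries the methyl group, and a double bond joins the two. Two bonds form, C2-C6 and C3-C7. C5-C8 rises to a double bond, while C2-C5, C8-C3 and C6-C7 each drop to a single bond. The oxygen stays on both of its carbons, and the product is drawn with a six-membered ring of carbon atoms bridged by that oxygen.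

That leaves open questions: how long are the new bonds at the saddle point, how far has each come, which partner gives up electrons, and how high is the climb? The optimised saddle point has a single imaginary frequency of 506i cm-1. Its forming bonds span 2.05 Å for C2-C6 and 2.21 Å for C3-C7 at the transition state. At the other end of the path stand C2-C6 measuring 1.57 Å at the product end of the path and C3-C7 measuring 1.57 Å. The reacting atoms form a ring of six atoms there at the saddle point, and the shape is exo.

How far has each bond travelled? Charges are IAO charges and bond orders are Wiberg bond orders in the IAO basis, at B3LYP-D3(BJ)/def2-SVP. C2-C6 has covered 52% of the way to its product bond order at the transition state, and C3-C7 has covered 40% of the way to its product bond order. In the ring of partner A the saddle point holds C5-C8 with a bond order of 1.60, C2-C5 with a bond order of 1.22 and C8-C3 with a bond order of 1.26. The double bond of partner B stands as C6-C7 with a bond order of 1.33. Where does that place the structure on the path? The transition state is central, and the path has a single stage.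

Which partner gives up electrons? Partner A has given up 0.10 e of charge at the transition state, and partner B has taken up 0.10 e of charge at the transition state. Among the frontier orbitals, the gap from the HOMO of partner B to the LUMO of partner A at B3LYP-D3(BJ)/def2-SVP, 6.5 eV, is larger than the gap from the HOMO of partner A to the LUMO of partner B at B3LYP-D3(BJ)/def2-SVP, 4.8 eV.

Now the height of the step. The setting, unless another is named: free energy (low modes after Grimme, 1 M), PBE0-D3(BJ)/def2-TZVP//B3LYP-D3(BJ)/def2-SVP, the gas phase, with a barrier measured from the separated molecules. The calculation puts the climb at a barrier of 31.6 kcal/mol at PBE0-D3(BJ)/def2-TZVP//B3LYP-D3(BJ)/def2-SVP in the gas phase, in free energy (low modes after Grimme, 1 M), above the separated molecules. What does it cost, in electronic energy, to bend each partner into shape? The electronic distortion energy of partner B at B3LYP-D3(BJ)/def2-SVP in the gas phase, 14.9 kcal/mol, is smaller than that of partner A, 25.0 kcal/mol. The 25.0 kcal/mol of electronic energy to distort partner A, the 14.9 kcal/mol of electronic energy to distort partner B and the electronic interaction energy of -21.5 kcal/mol between them add up to the barrier of 18.4 kcal/mol in electronic energy above the separated molecules at B3LYP-D3(BJ)/def2-SVP in the gas phase. And where does the step end? The computed end point is a 2.2 kcal/mol reaction energy at PBE0-D3(BJ)/def2-TZVP//B3LYP-D3(BJ)/def2-SVP in the gas phase, in free energy (low modes after Grimme, 1 M), between the separate, relaxed molecules of the two sides.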